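`N[CH:8]([NH2:6])[C:9](N)(N)[C:3](=O)O`

I start with what is drawn. C8 carries a hydrogen and two amino groups, and one of those amino groups holds N6. C9, its neighbour, carries two amino groups and the carboxyl carbon C3. Here is the reaction as drawn: `N[CH:8]([NH2:6])[C:9](N)(N)[C:3](=O)O>>N[CH:8]([C:3](=O)O)[C:9](N)(N)[NH2:6]`. I read the swap off the two sides. C8-N6 breaks and C9-C3 breaks. C8-C3 forms and C9-N6 forms. So N6 ends up on C9, and C3 ends up on C8. Four bonds change in one step. The reacting atoms form a ring of four atoms at the transition state. C8 keeps its other amino group and its hydrogen. C9 ends with three nitrogens.

Now the forecast made from these structures alone. The forecaster reasoned that two groups trading places across one carbon-carbon bond would have no low-energy concerted route. It expected the bridging of C3 to be costly because a carboxyl carbon would have no lone pair to hold a bridge. It guessed a figure for the barrier from that cost. The forecaster reasoned that the two amino groups on C9 would make the departure of C3 tolerable. It expected C9-C3 to be lost ahead of the other changes, with N6 riding along. The forecaster pictured one transition state with two discernible stages. The carboxyl would detach from C9, and then C8-C3 and C9-N6 would close. The exchange should be roughly thermoneutral, so the forecaster expected the transition state near the middle of the path.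

I follow the path now. I fix the terms. The bond orders are of Wiberg's kind, in the IAO basis. Unless something else is named, an energy here is an electronic energy at B3LYP-D3(BJ)/def2-SVP in the gas phase, and a barrier is counted from the minimum at the reactant end of the path.

I look at C9-C3 and C8-N6. At 25% of the stretch of the path in which the bonds change the electronic energy at B3LYP-D3(BJ)/def2-SVP in the gas phase is 37.2 kcal/mol above the minimum at the reactant end of the path, with C8-C3 at 2.69 Å (bond order 0.01), C9-N6 at 2.51 Å (0.04), C9-C3 at 2.26 Å (0.42), C8-N6 at 1.45 Å (1.01).

Which changes sooner, C9-C3 or C9-N6? The blind forecast that C9-C3 would change before C9-N6 along the path holds: along the path C9-C3 changes before C9-N6.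

And C9-C3 or C8-N6? Along the path C9-C3 changes before C8-N6.

How many stages does the path have? The blind forecast that the path would run in two stages does not hold: the path runs in one stage.

Where does the transition state lie? The transition state comes at 62% of the stretch of the path in which the bonds change. The blind forecast that the transition state would be central holds: the four forming and breaking bonds have made 54% of their change in bond order at the transition state, on average: by that measure (under 40% early, over 60% late) it is central; where it lies on the way, in per cent of the stretch, is another measure.

How high is that saddle point? The calculation gives a barrier in electronic energy above the minimum at the reactant end of the path at ωB97M-V/def2-TZVP//B3LYP-D3(BJ)/def2-SVP in the gas phase that comes to 91.5 kcal/mol. Beside it stands a barrier in electronic energy above the minimum at the reactant end of the path at B3LYP-D3(BJ)/def2-SVP in the gas phase that comes to 84.9 kcal/mol. The blind forecast of 52.0 kcal/mol for the barrier in electronic energy above the minimum at the reactant end of the path at B3LYP-D3(BJ)/def2-SVP in the gas phase lies 32.9 kcal/mol under the calculated value.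

I turn to C8-C3 and C9-N6. At 99% of the stretch of the path in which the bonds change the electronic energy at B3LYP-D3(BJ)/def2-SVP in the gas phase is 24.1 kcal/mol above the minimum at the reactant end of the path, with C8-C3 at 1.53 Å (bond order 0.95), C9-N6 at 1.82 Å (0.76), C9-C3 at 2.62 Å (0.01), C8-N6 at 2.41 Å (0.02). The point at 99% of that stretch is not the path's end: its energy stands 24.7 kcal/mol above the minimum at the product end of the path. The step comes to a -0.6 kcal/mol reaction energy in electronic energy between the minima at the two ends of the path at B3LYP-D3(BJ)/def2-SVP in the gas phase.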